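Look first at what hangs on each reacting atom. The three-atom unit `C[C:2]#[N+:3][CH2-:6]` has a methyl group on C2, N3 in the middle, and only two hydrogens on C6. As drawn, N3 carries the plus charge and C6 the minus charge. C2 and C6 are the two ends that can take new bonds. The partner `COC(=O)C[C:9](C)=[CH2:8]` has a double bond between C9 and C8. C9 carries a methyl group and a methylene that leads on to the methyl ester, and it has no hydrogen of its own. C8 is a bare methylene end with two hydrogens.

Two ends meet two ends, and that can happen in two ways. The path called substituted carbon at substituted carbon is drawn as `C[C:2]#[N+:3][CH2-:6].COC(=O)C[C:9](C)=[CH2:8]>>COC(=O)C[C@@:9]1(C)[C:2](C)=[N:3][CH2:6][CH2:8]1`. Here C2-C9 forms and C6-C8 forms. The path called substituted carbon at unsubstituted carbon is drawn as `C[C:2]#[N+:3][CH2-:6].COC(=O)C[C:9](C)=[CH2:8]>>COC(=O)C[C@@:9]1(C)[CH2:6][N:3]=[C:2](C)[CH2:8]1`. Here the pairs swap: C2-C8 forms and C6-C9 forms. On both paths the bond between C9 and C8 drops to a single bond, and the triple bond between C2 and N3 drops to a double bond. The products are `COC(=O)C[C@]1(C)CCN=C1C` and `COC(=O)C[C@@]1(C)CN=C(C)C1`. Each holds a five-membered ring with one nitrogen in it, and each has a new quaternary carbon bearing a methyl group and the ester side chain. In one product the ring carbon of the carbon-nitrogen double bond sits directly beside that quaternary carbon; in the other a ring methylene lies between them.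

From these structures the forecaster reasoned that C2 would be the most nucleophilic end of the three-atom unit. It thought that C6 would be the less active end. The forecaster expected C8 to be the most electrophilic end of the alkene (probably a mistake, as the alkyl groups on C9 tend to make C8 the nucleophilic end) and the one easiest to reach. On that premise, the forecaster argued that bonding C2 to C8 would pair up the most active ends. It reasoned that the other path would press the methyl on C2 against the groups on C9. The forecaster expected that the substituted carbon at unsubstituted carbon path would have the lower barrier, and it guessed a definite gap between the two.

Unless something else is named, an energy here is an electronic energy at ωB97M-V/def2-TZVP on geometries from B3LYP-D3(BJ)/def2-SVP in the gas phase and a barrier is counted from the separated molecules. The blind forecast that the substituted carbon at unsubstituted carbon path would have the lower barrier does not hold: the barrier in electronic energy above the separated molecules at ωB97M-V/def2-TZVP//B3LYP-D3(BJ)/def2-SVP in the gas phase on the substituted carbon at unsubstituted carbon path, 8.2 kcal/mol, is higher than that on the substituted carbon at substituted carbon path, 5.8 kcal/mol. On the size of the separation, the blind forecast of 3.0 kcal/mol for the gap by which the substituted carbon at unsubstituted carbon path would lie below the other, both barriers taken in electronic energy above the separated molecules at ωB97M-V/def2-TZVP//B3LYP-D3(BJ)/def2-SVP in the gas phase, came out 5.4 kcal/mol too large.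

Set side by side, the barrier in electronic energy above the separated molecules at ωB97M-V/def2-TZVP//B3LYP-D3(BJ)/def2-SVP in the gas phase of the substituted carbon at unsubstituted carbon path lies 2.4 kcal/mol above that of the substituted carbon at substituted carbon path. In the calculation, the substituted carbon at substituted carbon path is favoured over the substituted carbon at unsubstituted carbon path, of the paths computed.

A note on terms before the transition states: the bond orders are of Wiberg's kind, in the IAO basis and the charges are IAO charges, at B3LYP-D3(BJ)/def2-SVP. The transition state is early in both paths. How do the two new bonds stand on each path? At the transition state of the substituted carbon at substituted carbon path, C6-C8 and C2-C9 are about equally far along, and C2-C8 and C6-C9 are about equally far along at the transition state of the substituted carbon at unsubstituted carbon path. The two paths are about the same in the mean share of their change in bond order that the two forming bonds have made, the charge on C2, the charge on C6 and the synchronicity, all at the transition state.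

What differs between the two paths is the pairing of the atoms, and the alkene carbons are worth reading with that in mind. On the alkene, the calculation has -0.34 e on C8 at the transition state of the substituted carbon at substituted carbon path and 0.01 e on C9. The partner path has -0.31 e on C8 at the transition state of the substituted carbon at unsubstituted carbon path and 0.00 e on C9.

The next stop is the two ring compounds drawn above. The reaction energy in electronic energy between the separate, relaxed molecules of the two sides at ωB97M-V/def2-TZVP//B3LYP-D3(BJ)/def2-SVP in the gas phase on the substituted carbon at substituted carbon path, -77.1 kcal/mol, is higher than that on the substituted carbon at unsubstituted carbon path, -79.8 kcal/mol.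

A second reading of the two barriers comes from the method that supplied the geometries. The barrier in electronic energy above the separated molecules at B3LYP-D3(BJ)/def2-SVP in the gas phase on the substituted carbon at unsubstituted carbon path, 5.1 kcal/mol, is higher than that on the substituted carbon at substituted carbon path, 2.0 kcal/mol.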